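`C[c:1]1[cH:9][cH:7]c(=O)o[cH:6]1.Br[C:5]#[CH:8]>>C[C:1]1=[CH:9][C@H:7]2C(=O)O[C@@H:6]1[CH:8]=[C:5]2Br`

`O=c1o[cH:6][c:1](C(F)(F)F)[cH:9][cH:7]1.Br[C:5]#[CH:8]>>O=C1O[C@@H:6]2[C:1](C(F)(F)F)=[CH:9][C@H:7]1[C:5](Br)=[CH:8]2`

The pair shown is made of two reactions of a single class: from left to right as drawn, a Diels-Alder reaction of a 2-pyrone with an alkyne each time.

The methyl member and the trifluoromethyl member differ in one place: the group on C1 is methyl in the one, trifluoromethyl in the other. Both share one set of bond changes. Left-hand side: two molecules, the substituted pyrone and the bromoalkyne, with bromine on C5 and hydrogen on C8. Right-hand side: one molecule, a bridged bicyclic lactone. New bonds: C7-C5 forms and C6-C8 forms, and these two close a carbon ring running C1, C9, C7, C5, C8, C6, with the ester link bridging C7 and C6. No bond is gone outright as drawn. Three pyrone-ring bonds get rewritten: C7-C9 drops to a single bond, C1-C6 drops to a single bond, C9-C1 rises to a double bond. The alkyne's C5-C8 triple bond is drawn as a double bond on the right. Where the group sits: on the left on C1, a ring atom bonded to C6, so right next to one of the atoms taking a new bond, and C1 itself carries two of the rewritten bonds. On the right it is still on C1, now an alkene carbon, next to C6 and two bonds from C7.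

Right-hand side less left-hand side, taken between the separate, relaxed molecules of the two sides: that is either member's reaction energy; the same structures, those optimised at B3LYP-D3(BJ)/def2-SVP, are used at both levels; two reaction energies within 1.0 kcal/mol of each other are too close to call; otherwise the more negative one is named as the lower; neither the kind of energy nor the medium changes: each number is an electronic reaction energy in the gas phase. At M06-2X/def2-TZVP, -41.7 kcal/mol is computed as the reaction energy of the methyl member, -40.3 kcal/mol as that of the trifluoromethyl member: the methyl member is lower in reaction energy by 1.4 kcal/mol. The methyl member's reaction energy at ωB97M-V/def2-TZVP amounts to -46.7 kcal/mol, the trifluoromethyl member's to -45.5 kcal/mol: a difference of 1.2 kcal/mol, and the methyl member lies lower. The difference, the trifluoromethyl member's reaction energy less the methyl member's, is itself a reaction energy: that of a formal exchange, the trifluoromethyl member's reaction run forwards and the methyl member's run backwards. The methyl member's reaction energy shifts by -5.0 kcal/mol between M06-2X/def2-TZVP and ωB97M-V/def2-TZVP; the trifluoromethyl member's shifts by -5.2 kcal/mol; that takes the difference from +1.4 kcal/mol to +1.2 kcal/mol: a change of 0.2 kcal/mol. In this class, where 533 pairs of 315 reactions are counted, this change of level shifts a reaction energy by 4.8 kcal/mol and the difference within a pair by 0.5 kcal/mol, median sizes; in eight pairs out of ten the difference changes by at most 0.8 kcal/mol; 421 pairs can be ranked at M06-2X/def2-TZVP, and at ωB97M-V/def2-TZVP the ranking is unchanged in 389, reversed in none and lost, as too close, in 32; this pair was itself counted. Looking ahead to the next pair of this class, the difference at M06-2X/def2-TZVP serves as the estimate at ωB97M-V/def2-TZVP, to within 0.8 kcal/mol eight times out of ten; of the 421 ranked pairs the ranking survives in 389; the 0.5 kcal/mol of a difference compares with 4.8 kcal/mol for a reaction energy on its own: at least double; the accuracy of either level is not what these counts test. This pair: a change of 0.2 kcal/mol in the difference, within the 0.8 kcal/mol that covers eight pairs in ten; the ranking is the same both times: the methyl member lies lower at M06-2X/def2-TZVP and at ωB97M-V/def2-TZVP.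

How often such an estimate holds was counted on some computed cases of the class; for further cases it may hold less often.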